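Which bonds have to go in `O=[c:2]1[o:4][c:3](-c2ccccc2)[n:5][n:1]1-c1ccc(Cl)cc1>>O=[C:2]=[O:4].Clc1ccc([N-:1][N+:5]#[C:3]c2ccccc2)cc1`? Two bonds break, C3-O4 and N1-C2, and none forms as drawn. The ring needs a careful reading: it has five atoms, N1, C2, O4, C3 and N5, with the carbonyl oxygen on C2, the phenyl group on C3 and the chlorophenyl group on N1. With both bonds broken, C2 and O4 leave with the carbonyl oxygen as carbon dioxide, `O=[C:2]=[O:4]`. What remains is an open chain, `Clc1ccc([N-:1][N+:5]#[C:3]c2ccccc2)cc1`, with a negative charge drawn on N1 and a positive charge drawn on N5. C2-O4 rises to a double bond, and C3-N5 is drawn as a triple bond on the right-hand side. The step drawn here, read from left to right, is a loss of carbon dioxide from a 1,3,4-oxadiazol-2(3H)-one to a nitrile imine.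

What has to be known now? A barrier for this step is a barrier at some level, so the level needs naming. The saddle point and the minima on both sides were optimised at B3LYP-D3(BJ)/def2-SVP, and each other level here is a single point on those geometries. Energies are given in electronic energy at B3LYP-D3(BJ)/def2-SVP in the gas phase, unless something else is named, and a barrier is counted from the reactant at its lowest located minimum.

Two questions stay open. If the basis set alone changes, which sign does the shift carry, and what size has it? And if functional and basis set change at once?

Take the basis set alone. Going from B3LYP-D3(BJ)/def2-SVP to B3LYP-D3(BJ)/def2-TZVP//B3LYP-D3(BJ)/def2-SVP, in electronic energy in the gas phase, lowers the barrier, counted from the reactant at its lowest located minimum, by 2.9 kcal/mol. Now functional and basis set change at once. Going from B3LYP-D3(BJ)/def2-SVP to M06-2X/def2-TZVP//B3LYP-D3(BJ)/def2-SVP, in electronic energy in the gas phase, raises the barrier, counted from the reactant at its lowest located minimum, by 5.9 kcal/mol.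

A shift is a difference, and a sceptic also asks for the heights themselves. With the saddle point and the minima on both sides kept as optimised at B3LYP-D3(BJ)/def2-SVP, the barrier in electronic energy above the reactant at its lowest located minimum in the gas phase comes to 53.4 kcal/mol at B3LYP-D3(BJ)/def2-SVP, 50.5 kcal/mol at B3LYP-D3(BJ)/def2-TZVP and 59.3 kcal/mol at M06-2X/def2-TZVP.

One more thing has to be known. How much energy separates the two sides, with carbon dioxide and the open chain apart from each other? The calculation arrives at a reaction energy in electronic energy between the separate, relaxed molecules of the two sides at B3LYP-D3(BJ)/def2-SVP in the gas phase that comes to 43.7 kcal/mol. Next stands a reaction energy in electronic energy between the separate, relaxed molecules of the two sides at B3LYP-D3(BJ)/def2-TZVP//B3LYP-D3(BJ)/def2-SVP in the gas phase that comes to 36.1 kcal/mol. The last of the three is a reaction energy in electronic energy between the separate, relaxed molecules of the two sides at M06-2X/def2-TZVP//B3LYP-D3(BJ)/def2-SVP in the gas phase that comes to 44.4 kcal/mol.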